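Structures first: `COC(=O)O[c:7]1cc[c:9]([O:10][CH2:8]/[CH:1]=[CH:6]/C)[cH:3][cH:11]1>>COC(=O)O[C:7]1=[CH:11][C@H:3]([C@H:6](C)[CH:1]=[CH2:8])[C:9](=[O:10])C=C1`. O10 joins the ring carbon C9 to the methylene carbon C8. C8 is bonded to C1, which shares a double bond with C6, and C6 carries the methyl group. C3 is a ring carbon next to C9, and the carbonate group sits on C7, opposite C9 in the ring.

What has to change? C3-C6 forms, O10-C8 breaks, C9-O10 rises to a double bond, C8-C1 rises to a double bond and C1-C6 drops to a single bond. In the ring, C3-C9 and C3-C11 drop to single bonds and C11-C7 rises to a double bond.

As drawn, from left to right, this step is a Claisen-type [3,3]-sigmatropic rearrangement of an allyl vinyl or allyl aryl ether, sulfide or amine.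

The transition state has a boat shape, with six of the labelled atoms in its ring. What should that cost? The forecaster expected the methyl group on C6 to raise the barrier a little. It reasoned that the carbonate group should push the barrier slightly upward. The forecaster reasoned that a boat would lose overlap and cost extra over a chair.

And the balance between the two sides? The forecaster argued that losing the aromatic ring should be expensive. It reasoned that the new carbon-oxygen double bond and carbon-carbon single bond would roughly repay that cost. The forecaster concluded that the step should be mildly downhill.

How high is the saddle point? Before any figure, the terms of the count have to be fixed: unless something else is named, an energy here is an electronic energy at ωB97M-V/def2-TZVP on geometries from B3LYP-D3(BJ)/def2-SVP in the gas phase, and a barrier is counted from the reactant at its lowest located minimum. The calculation arrives at a barrier of 42.2 kcal/mol in electronic energy above the reactant at its lowest located minimum at ωB97M-V/def2-TZVP//B3LYP-D3(BJ)/def2-SVP in the gas phase.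

The blind forecast of 36.0 kcal/mol for the barrier in electronic energy above the reactant at its lowest located minimum at ωB97M-V/def2-TZVP//B3LYP-D3(BJ)/def2-SVP in the gas phase lies 6.2 kcal/mol under the calculated value.

Is the bare electronic energy the right quantity to quote? Zero-point energy is the vibrational energy that a molecule keeps even at its lowest vibrational level. With that term the step faces a barrier of 40.2 kcal/mol in electronic energy with zero-point energy above the reactant at its lowest located minimum at ωB97M-V/def2-TZVP//B3LYP-D3(BJ)/def2-SVP in the gas phase. The next kind of energy brings a barrier of 40.1 kcal/mol in enthalpy above the reactant at its lowest located minimum at ωB97M-V/def2-TZVP//B3LYP-D3(BJ)/def2-SVP in the gas phase. Then comes a barrier of 41.7 kcal/mol in free energy (harmonic, 1 atm) above the reactant at its lowest located minimum at ωB97M-V/def2-TZVP//B3LYP-D3(BJ)/def2-SVP in the gas phase. Does the standard state matter? The other choice gives a barrier of 41.7 kcal/mol in free energy (harmonic, 1 M) above the reactant at its lowest located minimum at ωB97M-V/def2-TZVP//B3LYP-D3(BJ)/def2-SVP in the gas phase. What of the low modes? A separate treatment of them brings a barrier of 41.0 kcal/mol in free energy (low modes after Grimme, 1 atm) above the reactant at its lowest located minimum at ωB97M-V/def2-TZVP//B3LYP-D3(BJ)/def2-SVP in the gas phase. With the other standard state there stands a barrier of 41.0 kcal/mol in free energy (low modes after Grimme, 1 M) above the reactant at its lowest located minimum at ωB97M-V/def2-TZVP//B3LYP-D3(BJ)/def2-SVP in the gas phase.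

Where else could the count start? A second zero gives a barrier of 41.8 kcal/mol in electronic energy above the minimum at the reactant end of the path at ωB97M-V/def2-TZVP//B3LYP-D3(BJ)/def2-SVP in the gas phase.

Where does the step lead? The path ends with a reaction energy in electronic energy between the minima at the two ends of the path at B3LYP-D3(BJ)/def2-SVP in the gas phase that comes to 13.0 kcal/mol. The step shows a reaction energy in electronic energy between the minima at the two ends of the path at ωB97M-V/def2-TZVP//B3LYP-D3(BJ)/def2-SVP in the gas phase that comes to 10.5 kcal/mol. The two sides have a reaction energy in electronic energy between the separate, relaxed molecules of the two sides at ωB97M-V/def2-TZVP//B3LYP-D3(BJ)/def2-SVP in the gas phase that comes to 10.3 kcal/mol.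

The blind forecast of -3.0 kcal/mol for the reaction energy in electronic energy between the separate, relaxed molecules of the two sides at ωB97M-V/def2-TZVP//B3LYP-D3(BJ)/def2-SVP in the gas phase lies 13.3 kcal/mol under the calculated value.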